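One bond has to form and one has to break in `FC(F)(F)[C:5]1=[CH:6]CCC[C@H:2]1[N:4]=[N+:7]=[N-:1]>>FC(F)(F)[C:5]1=[CH:2]CCC[C@@H:6]1[N:1]=[N+:7]=[N-:4]`: N1-C6 forms and N4-C2 breaks. The step drawn here, read from left to right, is a [3,3]-sigmatropic shift of an allylic azide (Winstein rearrangement). The two sides of this step are mirror images of one molecule, which a drawing without stereo marks does not show: the step is degenerate. The reactant is built on a six-membered carbon ring with one double bond, between C5 and C6. C5 carries the trifluoromethyl group and no hydrogen. C6 carries one hydrogen and is joined to a run of three ring methylene groups. That run ends at C2, a ring carbon that bears one hydrogen and the azide group, and C2 is also bonded to C5. The azide is a chain of three nitrogens: N4 is bonded to C2, N7 stands in the middle with a formal positive charge, and N1 is the end atom with a formal negative charge. In the product, the azide is bonded through N1 to C6, which keeps its hydrogen, and N4 is the end atom with the formal negative charge. C2-C5 rises to a double bond, and C5-C6 drops to a single bond. Both barriers are electronic energies in the gas phase, counted from the reactant at its lowest located minimum, on geometries from B3LYP-D3(BJ)/def2-SVP. -2.3 kcal/mol: by so much this step's barrier moves from B3LYP/def2-SVP, 27.7 kcal/mol, to B3LYP-D3(BJ)/def2-SVP, 25.4 kcal/mol. In its class, 141 steps computed alike, the same change comes to -2.5 kcal/mol in the median and to between -3.1 kcal/mol and -1.7 kcal/mol in eight of ten: this step lies inside that span. Take the barrier at B3LYP/def2-SVP of a next step computed alike and add the median of its class; the barrier at B3LYP-D3(BJ)/def2-SVP should lie within 0.8 kcal/mol of that: eight of ten or more of the counted steps lay inside. Taken as it is, this step's barrier at B3LYP/def2-SVP misses the one at B3LYP-D3(BJ)/def2-SVP by 2.3 kcal/mol; adding the median gives 25.2 kcal/mol and leaves 0.2 kcal/mol: within the allowance. None of the 141 steps counted is this step.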